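`C[C:8]#[N+:4][CH-:7]/[C:3](C)=[C:5](/c1ncco1)[CH3:6]`

Two bonds are on the board this morning: H6-C8 has to be made and H6-C6 has to be broken, in the step `C[C:8]#[N+:4][CH-:7]/[C:3](C)=[C:5](/c1ncco1)[CH3:6]>>C/[CH:8]=[N:4]/[CH:7]=[C:3](/C)[C:5](c1ncco1)=[CH2:6]`. As drawn, from left to right, this step is a [1,6] shift of hydrogen from a methyl group, cis to the dipole on the far carbon of the vinyl group, to the nitrile carbon of a C-vinyl nitrile ylide, giving a 2-azatriene.

Let us walk along the drawing atom by atom. C8 carries a methyl group and a triple bond to N4, and N4 bears the formal positive charge. C7 bears the formal negative charge and one hydrogen, and it is joined to N4 on one side and to C3 on the other. C3 carries a methyl group and a double bond to C5. C5 holds the five-membered ring with its nitrogen and oxygen, and it also holds C6, the methyl carbon that owns H6. So the chain that H6 has to cross runs from C6 through C5, C3, C7 and N4 to C8.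

On the product side we see both formal charges gone. C8 now holds the former H6 and its methyl group, and it has a double bond to N4. In the drawing C6-C5 rises to a double bond, C3-C7 rises to a double bond and C5-C3 drops to a single bond. C6 has become a methylene end.

That is the bookkeeping of the drawing. The energy along the way is still open, and we take it in turn. The level is B3LYP-D3(BJ)/def2-SVP in the gas phase, the energies are given in electronic energy and a barrier is counted from the minimum at the reactant end of the path, unless something else is named. The bond orders are of Wiberg's kind, in the IAO basis. The path runs in one stage.

Our eye goes to H6 and the two carbons C6 and C8: once 26% of the stretch of the path in which the bonds change lies behind, the electronic energy at B3LYP-D3(BJ)/def2-SVP in the gas phase has come to 6.7 kcal/mol above the minimum at the reactant end of the path; H6-C8 measures 1.80 Å (bond order 0.12), H6-C6 measures 1.13 Å (0.83).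

Where does the transition state for the passage of H6 lie in this stretch? 52% of the stretch of the path in which the bonds change lies before the transition state.

How far have H6-C8 and H6-C6 changed there? The two forming and breaking bonds have made 41% of their change in bond order at the transition state, on average: by that measure (under 40% early, over 60% late) it is central; where it lies on the way, in per cent of the stretch, is another measure.

How high is the saddle point on the way of H6 from C6 to C8? The calculation gives a barrier of 9.9 kcal/mol in electronic energy above the minimum at the reactant end of the path at B3LYP-D3(BJ)/def2-SVP in the gas phase, and beside it stands a barrier of 12.2 kcal/mol in electronic energy above the minimum at the reactant end of the path at ωB97M-V/def2-TZVP//B3LYP-D3(BJ)/def2-SVP in the gas phase.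

Now we look at H6, C8 and C6 once more: once 94% of the stretch of the path in which the bonds change lies behind, the electronic energy at B3LYP-D3(BJ)/def2-SVP in the gas phase has come to 3.8 kcal/mol below the minimum at the reactant end of the path; H6-C8 measures 1.11 Å (bond order 0.86), H6-C6 measures 1.98 Å (0.05).

The path goes on beyond the point at 94% of that stretch: the energy there is still 12.5 kcal/mol above the minimum at the product end of the path. The calculation gives a -16.3 kcal/mol reaction energy in electronic energy between the minima at the two ends of the path at B3LYP-D3(BJ)/def2-SVP in the gas phase. On the same geometries the more reliable ωB97M-V/def2-TZVP gives this step a reaction energy of -24.3 kcal/mol.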